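For the step `C[Si](C)(C)[N:6]=[N+:1]=[N-:7].COC(=O)C[C:5]#[CH:9]>>COC(=O)C[c:5]1[n:7][n:1][n:6]([Si](C)(C)C)[cH:9]1`, how high is the barrier, how long are the two forming bonds at the transition state, and how far along the path does that transition state stand?

The forecaster could see the two structures, the bonds that change, the level and the medium; it could see no number from the calculation. The step drawn here, read from left to right, is a 1,3-dipolar cycloaddition of an azide to an alkyne. Partner A is `C[Si](C)(C)[N:6]=[N+:1]=[N-:7]`, which bears N1, N6 and N7, and partner B is `[CH:9]#[C:5]CC(=O)OC`, which bears C5 and C9. N6 carries the trimethylsilyl group, and N7 is the open end of the azide chain. C9 is the terminal alkyne carbon, and C5 carries the methylene that leads to the ester group. The drawing makes two new bonds, N6-C9 and N7-C5. The product has a five-membered ring of three nitrogen atoms and two carbon atoms.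

The forecaster reasoned that neither partner was strongly activated. It judged that the ester group would pull only weakly across the saturated carbon, and that the silyl group would help only a little. The forecaster concluded that the step would be slow even from the weakly bound complex. The forecaster expected both forming bonds to be long and close in length. It mistook N7 for the more nucleophilic end, which in an azide is the substituted nitrogen, here N6, and on that premise it expected N6-C9 to be a bit shorter than N7-C5. The forecaster reasoned that the forming bonds would stand about midway to their final lengths, so it expected a central transition state.

Now the answer, beginning with the geometry. In the optimised saddle point the reacting atoms form a ring of five atoms, with N6-C9 at 2.14 Å at the transition state. The forecast of 2.20 Å for N6-C9 is 0.06 Å longer than the calculated value and counts as a hit. The other forming bond is N7-C5 at 2.19 Å. The forecast of 2.28 Å for N7-C5 is 0.09 Å longer than the calculated value and counts as a hit. The ring closes with N6-C9 at 1.36 Å at the product end of the path and N7-C5 at 1.37 Å.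

How far have these bonds come at the saddle point? Bond orders are Wiberg bond orders in the IAO basis and charges are IAO charges, at B3LYP-D3(BJ)/def2-SVP. The new contacts appear as N6-C9 with a bond order of 0.31 at the transition state and N7-C5 with a bond order of 0.30. Of the bonds already present in the partners, the same structure has N6-N1 with a bond order of 1.49, N1-N7 with a bond order of 2.10 and C9-C5 with a bond order of 2.52. N6-C9 has made 24% of its change in bond order, and N7-C5 has made 22% of its change in bond order. The blind forecast that the transition state would be central does not hold: the saddle point is early. Along the path the bonds change in one stage, and along the path N6-C9 and N7-C5 change together.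

The energies remain. Here the level is ωB97M-V/def2-TZVP//B3LYP-D3(BJ)/def2-SVP in the gas phase, energies are told in free energy (harmonic, 1 M) and a barrier is measured from the complex of the two partners, save where something else is named. Over the whole step the calculation gives a -56.6 kcal/mol reaction energy in free energy (harmonic, 1 M) between the minima at the two ends of the path at ωB97M-V/def2-TZVP//B3LYP-D3(BJ)/def2-SVP in the gas phase. Between the frontier orbitals of the partners, the gap from the HOMO of partner A to the LUMO of partner B at B3LYP-D3(BJ)/def2-SVP, 7.1 eV, and the gap from the HOMO of partner B to the LUMO of partner A at B3LYP-D3(BJ)/def2-SVP, 7.3 eV, are about the same. Reaching the saddle point costs each partner a price of its own: the electronic distortion energy of partner B at B3LYP-D3(BJ)/def2-SVP in the gas phase, 8.9 kcal/mol, is smaller than that of partner A, 20.4 kcal/mol. Against that stands an electronic interaction energy of -12.8 kcal/mol between the two distorted partners at the transition state at B3LYP-D3(BJ)/def2-SVP in the gas phase. The 20.4 kcal/mol of electronic energy to distort partner A, the 8.9 kcal/mol of electronic energy to distort partner B and the electronic interaction energy of -12.8 kcal/mol between them add up to the barrier of 16.5 kcal/mol in electronic energy above the separated molecules at B3LYP-D3(BJ)/def2-SVP in the gas phase. The barrier that the question asks for is a barrier that comes to 28.0 kcal/mol in free energy (harmonic, 1 M) above the complex of the two partners at ωB97M-V/def2-TZVP//B3LYP-D3(BJ)/def2-SVP in the gas phase. The blind forecast of 30.0 kcal/mol for the barrier in free energy (harmonic, 1 M) above the complex of the two partners at ωB97M-V/def2-TZVP//B3LYP-D3(BJ)/def2-SVP in the gas phase lies 2.0 kcal/mol over the calculated value and counts as a hit.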